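How far along its path does the saddle point of this step lie, and where does that place the step among the other steps of its class? On the left of `C1CCC(C[CH2:7][N+:3]#[C-:4])C1>>C1CCC(C[CH2:7][C:4]#[N:3])C1`, C7 is a methylene carbon: it carries two hydrogens, the nitrogen N3 and a second methylene group. That second methylene group joins C7 to one carbon of a cyclopentane ring. The ring has five carbons, all saturated, and the two-carbon chain is its only substituent. The branch point of the skeleton, this ring carbon, lies two bonds from C7, and the chain between them is unbranched. N3 stands between C7 and the terminal carbon C4. The drawing gives N3 a formal positive charge and C4 a formal negative charge, and C4 carries neither a hydrogen nor any other group. N3 and C4 are joined by a triple bond. The step drawn here, read from left to right, is a rearrangement of an isocyanide to a nitrile.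

Two bonds change, and both of them end at C7. C7-C4 forms. C7-N3 breaks. Seen from C7, the atom attached at that position changes from N3 to C4, while the two atoms of the terminal unit stay joined to each other. The triple bond between N3 and C4 is drawn on both sides of the arrow, and only the order of these two atoms along the chain differs. On the right, C4 stands between C7 and N3, N3 is the end of the chain with nothing further on it, and the drawing carries no formal charges. C7 keeps its two hydrogens and its bond to the second methylene group. The chain beyond C7 and the cyclopentane ring are the same on both sides, and reactant and product are isomers. The path runs from the saddle point down to the reactant on one side and to the product on the other. At that saddle point, how much of C7-C4 has formed and how much of C7-N3 has broken?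

Counted from the minimum at the reactant end of the path, the energies are electronic, at B3LYP-D3(BJ)/def2-SVP in the gas phase; how far a bond has come is measured by the share made of its change in Wiberg bond order from end to end of the path. The step has a barrier of 43.1 kcal/mol and a reaction energy of -19.9 kcal/mol. At the saddle point C7-C4 measures 1.82 Å (bond order 0.53) and C7-N3 measures 1.87 Å (bond order 0.44). On the mean the two forming and breaking bonds have come 53% of their way at the saddle point; the 195 steps of its class computed alike show a median of 61%, eight of ten between 53% and 62%: this step lies at the lower edge of that span, within a point of its end. Beside two other classes computed alike, from the most downhill on, each with its median reaction energy and the median of how far the bonds have come at its saddle points: a 1,3-dipolar cycloaddition of a sulfine (a thiocarbonyl oxide) to an alkyne, 405 steps: -57.5 kcal/mol, 30%; this step's class, 195 steps: -19.3 kcal/mol, 61%; a 1,3-shift of a silyl group from nitrogen to oxygen, 46 steps: +9.2 kcal/mol, 51%. On a next step of this step's class allow for 8 points to either side of the class's median: eight of ten or more of its steps lie within that. At the more reliable ωB97M-V/def2-TZVP the median reaction energy for the 1,3-dipolar cycloaddition of a sulfine to an alkyne would be about -50 kcal/mol in place of -57.5 kcal/mol.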